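I read the drawing before any number: `C[C:1](CC#N)([CH3:7])[N+:6](=[O:4])[O-:9]>>C[C:1](CC#N)=[CH2:7].[N:6](=[O:4])[OH:9]`. C1 carries no hydrogen. Its four neighbours are the nitro group through N6, two methyl groups, one of them C7, and a methylene that leads on to the cyano group. H7 is one of the hydrogens on C7, so it stands one carbon away from the carbon that holds the nitrogen. O9 is an oxygen on N6, and the other oxygen on that nitrogen is O4.

The step drawn here, read from left to right, is a five-centre loss of nitrous acid from a nitroalkane.

Comparing the two sides of the drawing, two bonds break, H7-C7 and C1-N6, and one forms, H7-O9. C7-C1 rises to a double bond. The group that leaves carbon also picks up the hydrogen. That leaves plenty to ask. How stretched are these bonds at the saddle point? How far has each one come there? Do the hydrogen and the nitrogen part from carbon along one path? And what does the whole thing cost?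

In the starting nitro compound, the calculation has H7-C7 measuring 1.10 Å at the reactant end of the path and C1-N6 measuring 1.55 Å. The optimised saddle point has H7-O9 at 1.25 Å and H7-C7 at 1.39 Å and C1-N6 at 2.24 Å at the transition state. Its torsion linking the hydrogen on C7 to the nitrogen on C1 comes out as an angle H7-C7-C1-N6 of -2° at the transition state.

To judge progress, a word on terms: by bond order is meant the Wiberg bond order in the IAO basis, by charge the IAO charge, at B3LYP-D3(BJ)/def2-SVP. The saddle point shows a bond order of 0.21 for C1-N6 at the transition state and a bond order of 0.41 for H7-C7. H7-O9 has covered 54% of the way to its product bond order, H7-C7 has covered 59% of the way to its product bond order, and C1-N6 has covered 75% of the way to its product bond order. The three forming and breaking bonds have made 63% of their change in bond order on average, and the structure has a synchronicity of 0.90 at the transition state. This is a late transition state. Along the path the bonds change in one stage, and along the path H7-C7 and H7-O9 change together.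

What about the bonds around the new alkene and the nitrogen? The saddle point carries a bond order of 1.42 for C7-C1 at the transition state, alongside a bond order of 1.32 for N6-O9 and a bond order of 1.69 for N6-O4.

And what happens to the charge on the nitrogen as it leaves? The starting material has a charge of 0.54 e on N6 at the reactant end of the path, and the saddle point has a charge of 0.27 e on N6 at the transition state. The travelling hydrogen has a charge of 0.15 e on H7 at the reactant end of the path, and at the saddle point a charge of 0.29 e on H7 at the transition state.

Now the cost. The setting, unless another is named: free energy (harmonic, 1 atm), PBE0-D3(BJ)/def2-TZVP//B3LYP-D3(BJ)/def2-SVP, the gas phase, with a barrier measured from the reactant at its lowest located minimum. Level after level on the same structures (the saddle point and the minima on both sides, from B3LYP-D3(BJ)/def2-SVP), the barrier in free energy (harmonic, 1 atm) above the reactant at its lowest located minimum in the gas phase reads 39.2 kcal/mol at B3LYP-D3(BJ)/def2-SVP, 40.8 kcal/mol at B3LYP/6-31G(d), 43.6 kcal/mol at M06-2X/def2-TZVP, 42.3 kcal/mol at ωB97X-D/6-311+G(d,p) and 40.4 kcal/mol at PBE0-D3(BJ)/def2-TZVP.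

What does a solvent model around the molecule do? The barrier, counted from the reactant at its lowest located minimum, moves by 0.2 kcal/mol on the way from the gas phase into the SMD (solvation model based on density) continuum model of acetonitrile, at B3LYP-D3(BJ)/def2-SVP, in electronic energy: the two values count as about the same.

Where does the step end? The calculation closes it with a reaction energy that comes to 10.3 kcal/mol between the separate, relaxed molecules of the two sides, in free energy (harmonic, 1 atm) at PBE0-D3(BJ)/def2-TZVP//B3LYP-D3(BJ)/def2-SVP in the gas phase.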